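Look at the bonds that have to change in `C1CC([C:9]([O:6][CH2:5][CH:3]=[CH2:8])=[CH2:7])C1`. One new bond, C7-C8, forms between the two methylene ends. One bond, O6-C5, breaks. Around them the drawn bonds shift: C9-O6 rises to a double bond, C5-C3 rises to a double bond, C7-C9 drops to a single bond, C3-C8 drops to a single bond. What do you get? The ketone `[CH2:5]=[CH:3][CH2:8][CH2:7][C:9](=[O:6])C1CCC1`, with the cyclobutyl group still on C9 and untouched.

How do the reacting atoms meet? At the saddle point C7, C9, O6, C5, C3 and C8 form a ring of six atoms, and the optimised structure has it as a boat. That geometry, like those of the minima on both sides, was found at B3LYP-D3(BJ)/def2-SVP in the gas phase.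

Now you need an energy, and with it a convention: energies are given in electronic energy at B3LYP-D3(BJ)/def2-SVP in the gas phase, unless something else is named, and a barrier is counted from the reactant at its lowest located minimum. How high is the climb to this boat? At the geometry's own level the calculation finds a barrier of 32.1 kcal/mol in electronic energy above the reactant at its lowest located minimum at B3LYP-D3(BJ)/def2-SVP in the gas phase. And where does the ketone lie? The two sides are separated by a reaction energy in electronic energy between the separate, relaxed molecules of the two sides at B3LYP-D3(BJ)/def2-SVP in the gas phase that comes to -20.2 kcal/mol.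

What does the same saddle point cost at another level? Each further level is a single point on those optimised structures. Take first the one that keeps the basis set. It yields a barrier of 35.1 kcal/mol in electronic energy above the reactant at its lowest located minimum at PBE0-D3(BJ)/def2-SVP//B3LYP-D3(BJ)/def2-SVP in the gas phase. As for the shift, set against B3LYP-D3(BJ)/def2-SVP, PBE0-D3(BJ)/def2-SVP//B3LYP-D3(BJ)/def2-SVP raises the barrier, counted from the reactant at its lowest located minimum, by 3.0 kcal/mol, both in electronic energy in the gas phase. For the ketone this level has a reaction energy in electronic energy between the separate, relaxed molecules of the two sides at PBE0-D3(BJ)/def2-SVP//B3LYP-D3(BJ)/def2-SVP in the gas phase that comes to -21.5 kcal/mol.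

Next comes a level with another basis set as well. Here you find a barrier of 37.5 kcal/mol in electronic energy above the reactant at its lowest located minimum at M06-2X/6-311+G(d,p)//B3LYP-D3(BJ)/def2-SVP in the gas phase. Which way is the shift? Set against B3LYP-D3(BJ)/def2-SVP, M06-2X/6-311+G(d,p)//B3LYP-D3(BJ)/def2-SVP raises the barrier, counted from the reactant at its lowest located minimum, by 5.4 kcal/mol, both in electronic energy in the gas phase. Its companion number is a reaction energy in electronic energy between the separate, relaxed molecules of the two sides at M06-2X/6-311+G(d,p)//B3LYP-D3(BJ)/def2-SVP in the gas phase that comes to -19.6 kcal/mol.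

One level remains. For the step as a whole it has a reaction energy in electronic energy between the separate, relaxed molecules of the two sides at ωB97M-V/def2-TZVP//B3LYP-D3(BJ)/def2-SVP in the gas phase that comes to -20.4 kcal/mol. For the boat it comes out with a barrier of 37.6 kcal/mol in electronic energy above the reactant at its lowest located minimum at ωB97M-V/def2-TZVP//B3LYP-D3(BJ)/def2-SVP in the gas phase. And the shift? Set against B3LYP-D3(BJ)/def2-SVP, ωB97M-V/def2-TZVP//B3LYP-D3(BJ)/def2-SVP raises the barrier, counted from the reactant at its lowest located minimum, by 5.6 kcal/mol, both in electronic energy in the gas phase.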